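The forecaster could see the structures and the list of bonds that change, and it could see no number of the calculation. The step as drawn runs `c1ccccc1C(O[C@@H]1C=C[C@@](COC(=O)c2ccccc2)([C@H:6]([O:2][C:4](=[O:7])C)[C@H:3]1OC(C)=O)O)=O>>C(OC[C@]1(O)C=C[C@H]([C:3](=[CH:6]1)OC(C)=O)OC(c1ccccc1)=O)(c1ccccc1)=O.[OH:7][C:4](C)=[O:2]`. Read left to right, the step is a loss of acetic acid from an acetate.

What can be read off the drawing? The reactant has a six-membered ring in which C3 and C6 are neighbours. C6 bears an acetate through O2, and O2 is joined to C4, whose double-bonded oxygen is O7. C3 bears H3 and a second acetate. One bond forms and two break: O7-H3 forms, while C6-O2 and C3-H3 break. In the ring product, C3-C6 becomes a double bond. In the acetic acid, the former H3 sits on O7, O2-C4 turns into a double bond and C4-O7 falls to a single bond.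

How high should the barrier be? The forecaster reasoned that C6 would take on some carbocation character. It expected negative charge on the departing acetate. The forecaster thought that a secondary centre would help compared with a primary one, but it judged that the neighbours of C6 would offer little further stabilization. The forecaster argued that the adjacent carbinol carbon would withdraw electrons inductively. It reasoned that the ring alkene could not delocalize the developing charge, since C6 was not directly allylic. The forecaster expected the acetoxy group on C3 to withdraw electrons as well, and it thought that this group would make H3 slightly more acidic. The forecaster concluded with one figure for the barrier.

How far should the changing bonds stretch? The forecaster reasoned that the carbon-oxygen bond would stretch well ahead of the hydrogen transfer. It expected a strong stretch of C6-O2. The forecaster pictured H3 roughly central in its transfer and closer to C3, and it committed to one length for each of the two bonds.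

The neural network potential OrbMol v2 gave both geometries and energies. The potential approximates ωB97M-V in def2-TZVPD. Each electronic energy includes a correction from a small network taught on related steps at the potential's target DFT level. Throughout, counting starts at the minimum at the start of the path, with gas-phase free energy (low modes treated after Grimme, 1 atm and 298 K).

How do the two sides of the step compare, and how high is the climb? For the step as a whole, the calculation gives a reaction energy of 0.0 kcal/mol, from one end of the path to the other, the products lying together as one complex. The climb comes out as an activation barrier of 47.7 kcal/mol. The blind forecast of 43.0 kcal/mol for the barrier lay 4.7 kcal/mol too low. The barrier is that of a single initial conformer.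

What do the bonds look like at the saddle point? Bond orders are Wiberg's, by GFN2-xTB. The three drawn changes show O7-H3 with a bond order of 0.44 at the saddle point, C6-O2 with a bond order of 0.32 and C3-H3 with a bond order of 0.36. The acetate unit shows C4-O7 with a bond order of 1.41 beside O2-C4 with a bond order of 1.48, and the ring has C3-C6 with a bond order of 1.38.

What of the new bond to H3? The optimised structures show O7-H3 at 1.24 Å in the transition structure and an O7-H3 distance of 0.98 Å at the path's end.

What of the breaking bond at C6? The computed geometries have C6-O2 measuring 1.44 Å at the reactant end and a C6-O2 distance of 1.99 Å at the transition state. The forecast of 2.15 Å for C6-O2 was 0.16 Å too long.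

That leaves the bond from C3 to its hydrogen. Here the structures give a C3-H3 separation of 1.09 Å in the path's first minimum and a C3-H3 distance of 1.37 Å at the saddle point. The forecast of 1.31 Å for C3-H3 proved 0.06 Å too short. The guess that H3 would lie closer to C3 did not hold, since at the saddle point it is closer to O7. A hydrogen bond that is not drawn joins a hydroxyl hydrogen to O7 at the start. Not drawn is a hydrogen bond at the end, from the former H3 to a hydroxyl oxygen. The correction enters the electronic energy only, and the thermal terms are the potential's own.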